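In `COC(=O)[C:8]1=[CH:3][CH:2]=[CH:5][CH2:7][S:9]1` a methoxycarbonyl group sits on C8, the ring carbon bonded directly to S9. In `COc1cccc([C:8]2=[CH:3][CH:2]=[CH:5][CH2:7][S:9]2)c1` a 3-methoxyphenyl group occupies the same position, and the rest of the molecule is identical. Both reactants are six-membered rings holding one sulfur atom, two ring double bonds and one methylene carbon. That methylene carbon is C7, the other neighbour of S9. The step drawn for the methoxycarbonyl member is `COC(=O)[C:8]1=[CH:3][CH:2]=[CH:5][CH2:7][S:9]1>>COC(=O)[C:8](/[CH:3]=[CH:2]\[CH:5]=[CH2:7])=[S:9]`, and the 3-methoxyphenyl member runs through the same change of bonds. S9-C7 breaks, the ring opens, and S9-C8 rises to a double bond. C3-C8 and C5-C2 drop to single bonds, while C2-C3 and C7-C5 rise to double bonds. The varied group stands on C8, next to S9, an atom that loses a bond.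

From these structures the forecaster expected an uneven break of the ring bond. It reasoned that sulfur would keep the electron pair and that the carbon chain from C8 to C7 would carry partial positive charge. An aryl ring on C8 should stabilise that charge, and the meta methoxy group should do little either way. The forecaster argued that an ester group on C8 would destabilise such a polarised transition state. It also expected the ester to stabilise the reactant by conjugation with the ring diene. On the product side it expected the same ordering, with an aryl ring conjugating with the new carbon-sulfur double bond. The forecaster concluded that the 3-methoxyphenyl member would have the lower barrier, and it guessed a value for the gap.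

The setting, unless another is named: electronic energy, ωB97M-V/def2-TZVP//B3LYP-D3(BJ)/def2-SVP, the gas phase, with a barrier measured from the reactant at its lowest located minimum. On the direction: the blind forecast that the 3-methoxyphenyl member would have the lower barrier holds: the barrier in electronic energy above the reactant at its lowest located minimum at ωB97M-V/def2-TZVP//B3LYP-D3(BJ)/def2-SVP in the gas phase for the methoxycarbonyl member, 35.8 kcal/mol, is higher than that for the 3-methoxyphenyl member, 33.8 kcal/mol. The blind forecast of 2.0 kcal/mol for the gap by which the 3-methoxyphenyl member would lie below the other, both barriers taken in electronic energy above the reactant at its lowest located minimum at ωB97M-V/def2-TZVP//B3LYP-D3(BJ)/def2-SVP in the gas phase, came out exactly right, which counts as a hit. Set side by side, the barrier in electronic energy above the reactant at its lowest located minimum at ωB97M-V/def2-TZVP//B3LYP-D3(BJ)/def2-SVP in the gas phase of the 3-methoxyphenyl member lies 2.0 kcal/mol below that of the methoxycarbonyl member.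

The transition states come next. The bond orders are of Wiberg's kind, in the IAO basis and the charges are IAO charges, at B3LYP-D3(BJ)/def2-SVP. For the position along the path, the transition state is late in both members. The ring-opened products are `C=C/C=C\C(=S)C(=O)OC` and `C=C/C=C\C(=S)c1cccc(OC)c1`. Where the step ends, the reaction energy in electronic energy between the reactant and the product, each at its lowest located minimum at ωB97M-V/def2-TZVP//B3LYP-D3(BJ)/def2-SVP in the gas phase for the 3-methoxyphenyl member, 20.5 kcal/mol, is lower than that for the methoxycarbonyl member, 25.3 kcal/mol. For comparison, the barrier in electronic energy above the reactant at its lowest located minimum at B3LYP-D3(BJ)/def2-SVP in the gas phase for the methoxycarbonyl member, 28.5 kcal/mol, is higher than that for the 3-methoxyphenyl member, 26.5 kcal/mol.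

Back at the transition state, the breaking bond has two ends. At C7, the charge on C7 at the transition state of the methoxycarbonyl member, -0.21 e, and that at the transition state of the 3-methoxyphenyl member, -0.21 e, are about the same. At S9, the charge on S9 at the transition state of the methoxycarbonyl member, -0.01 e, is more positive than that at the transition state of the 3-methoxyphenyl member, -0.08 e.

Does the charge on S9 at the transition state go along with the barrier in this pair?

In this pair the lower barrier in electronic energy above the reactant at its lowest located minimum at ωB97M-V/def2-TZVP//B3LYP-D3(BJ)/def2-SVP in the gas phase goes with the more negative charge on S9 at the transition state.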